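In `C[Si:4](C)(C)[C:2](C1CCCC1)=[O:9]>>C[Si:4](C)(C)[O:9][C:2]C1CCCC1`, the carbonyl carbon C2 of the reactant bears two groups besides O9: a trimethylsilyl group, attached through Si4, and a cyclopentyl group, attached through one of its ring carbons. The cyclopentyl ring is saturated and holds five carbon atoms. Si4 has four carbon neighbours, three methyl groups and C2, and O9 is joined to C2 alone, by a double bond. The reactant is a ketone in which a silicon atom stands in the place of one of the two carbon groups on the carbonyl carbon. Neither end of the reaction carries a formal charge as drawn. In the one step drawn, silicon shifts between two adjacent atoms: Si4-C2 breaks, Si4-O9 forms, and C2-O9 drops to a single bond. O9 now bears two single bonds, to Si4 and to C2. The product is a carbene: C2 has two bonds, one to O9 and one to the cyclopentyl group. This reaction's class has a card (a summary in numbers, counted over reactions of one class), which rests on 48 reactions of our own computing; each is, as drawn, a 1,2-shift of silicon from carbon to oxygen in an acylsilane; without exception they start from an acylsilane with three hydrogens or three methyl groups on silicon, or an acetylsilane with two hydrogens and a carbon group on silicon. All energies here are electronic, at ωB97M-V/def2-TZVP//B3LYP-D3(BJ)/def2-SVP in the gas phase, and a barrier is measured from the minimum at the reactant end of the path. With 29.3 kcal/mol as their median, eight of ten of the card's barriers fall between 27.7 kcal/mol and 30.5 kcal/mol. Tried on its own members, each left out in turn, the median of the others misses the calculated barrier by 0.9 kcal/mol on the mean; 85% of these estimates lie within two kcal/mol. Without this reaction in the count the card's median, its estimate, is 29.3 kcal/mol. This reaction's own calculation finds a barrier of 29.3 kcal/mol. The range of eight in ten of the card's barriers has this one inside it. The estimate came out exactly right, to the tenth; the card's mean error is 0.9 kcal/mol. At the saddle point, the card has Si4-O9 between 1.81 Å and 1.89 Å in eight of ten reactions and estimates 1.84 Å; calculated: 1.87 Å; the card has Si4-C2 between 2.04 Å and 2.09 Å in eight of ten reactions and estimates 2.06 Å; calculated: 2.06 Å.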